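Let us put the step on the board: `COC(=O)[C@H]1[C@H](C(F)(F)F)[C@@H:2]2[CH:6]=[CH:5][C@H:1]1[N:7]=[N:3]2>>COC(=O)[C@H]1[C@H](C(F)(F)F)[CH:2]=[CH:6][CH:5]=[CH:1]1.[N:7]#[N:3]`. The forecaster reasoned that the two carbon-nitrogen bonds would break in one allowed event. As drawn, from left to right, this step is a retro-Diels-Alder loss of dinitrogen from the bicyclic adduct of an azine and an alkene.

Let us read the drawing slowly before we go on. The core of the reactant is a ring of six carbons. C1 and C2 are spanned by a bridge of two nitrogens, N7 and N3, joined by a double bond. The ring double bond is C6-C5. The ester group stands on the ring carbon next to C1, and the trifluoromethyl group stands on the ring carbon next to C2. As drawn, C1-N7 and N3-C2 break, C1-C5 and C2-C6 rise to double bonds, C6-C5 drops to a single bond, and N7-N3 ends as the triple bond of dinitrogen.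

Now back to the forecaster at the same board. The forecaster thought the driving force very large, with a nitrogen-nitrogen double bond becoming the triple bond of a free diatomic and the carbon framework gaining conjugation. The forecaster reasoned that an allowed step with that driving force should have a low barrier. It reasoned that such a step should also have an early transition state, with both carbon-nitrogen bonds still short of the separation of the products. The forecaster judged that the two groups would act only weakly through saturated carbon. The forecaster expected the ester group to let C1-N7 run slightly ahead, so C1-N7 would stand marginally longer than N3-C2.

We turn to the calculation. What follows is electronic energy at ωB97M-V/def2-TZVP on geometries from B3LYP-D3(BJ)/def2-SVP in the gas phase wherever nothing else is named, with each barrier counted from the reactant at its lowest located minimum. We begin with the overall balance of the step, which comes out as a -38.4 kcal/mol reaction energy in electronic energy between the separate, relaxed molecules of the two sides at ωB97M-V/def2-TZVP//B3LYP-D3(BJ)/def2-SVP in the gas phase. How high is the climb to the saddle point? The calculation gives a barrier in electronic energy above the reactant at its lowest located minimum at ωB97M-V/def2-TZVP//B3LYP-D3(BJ)/def2-SVP in the gas phase that comes to 9.3 kcal/mol. The blind forecast of 22.0 kcal/mol for the barrier in electronic energy above the reactant at its lowest located minimum at ωB97M-V/def2-TZVP//B3LYP-D3(BJ)/def2-SVP in the gas phase was 12.7 kcal/mol too high.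

Next we look at the geometry of that saddle point, one breaking bond at a time. The path opens with C1-N7 at 1.52 Å at the reactant end of the path and arrives at C1-N7 at 1.81 Å at the transition state. The forecast of 2.10 Å for C1-N7 was 0.29 Å too long. The other bond runs from N3-C2 at 1.53 Å at the reactant end of the path to N3-C2 at 1.82 Å at the transition state. The forecast of 2.05 Å for N3-C2 was 0.23 Å too long.

Now we move from distances to the electrons. Bond orders are Wiberg bond orders in the IAO basis and charges are IAO charges, at B3LYP-D3(BJ)/def2-SVP. For the two breaking bonds, the bond order of C1-N7 at the transition state, 0.60, and that of N3-C2, 0.59, are about the same. Around the carbon ring the optimised structure has C1-C5 with a bond order of 1.24 at the transition state, C2-C6 with a bond order of 1.25 and C6-C5 with a bond order of 1.60. In the bridge we find N7-N3 with a bond order of 2.32.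

What does the whole path look like? The path has a single stage, and along the path N3-C2 and C1-N7 change together. At the transition state, N3-C2 and C1-N7 are about equally far along. On average the two breaking bonds stand at 35% of their change in bond order at the transition state. As for where the saddle point sits on the path, the blind forecast that the transition state would be early holds: the saddle point is early.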